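The first reaction is `C[C:11](=O)[OH:6].N[C:9](N)=[CH2:1]>>C[C:11](=O)[C:9](N)(N)[CH2:1][OH:6]`, and the second reaction is `N[CH:4]=[O:5].C=[CH:2]CCNC>>C=[C:2](CCNC)[CH:4](N)[OH:5]`. Which barrier stands higher, that of acetic acid adding across the double bond of a diaminoethene or that of formamide adding across an alkene carbon-hydrogen bond of an amino alkene, and how does the gap between them change from electronic energy to free energy?

Acetic acid, `C[C:11](=O)[OH:6]`, opens the first reaction. Its carboxyl carbon C11 bears a methyl group, a carbonyl oxygen and the hydroxyl oxygen O6. Its partner, `N[C:9](N)=[CH2:1]`, is an ethene with two amino groups on the one carbon C9 and a methylene end, C1. The product, `C[C:11](=O)[C:9](N)(N)[CH2:1][OH:6]`, is an open chain of four carbons: the methyl carbon, C11, C9 and C1. In that chain C11 is a ketone carbon that keeps its methyl group and its carbonyl oxygen, C9 holds both amino groups, and C1 holds O6 as the hydroxyl group of a primary alcohol. The bond C11-C9 forms, and the bond O6-C1 forms. The bond C11-O6 breaks. C9-C1 drops to a single bond. Read as a whole, the drawing moves an acetyl group onto C9 and a hydroxyl group onto C1. The hydrogen of the hydroxyl group stays on O6, and the hydrogens of the methyl group, the amino groups and the methylene end stay on their atoms on both sides of the arrow. At the end there stand a ketone and a primary alcohol on either side of C9 in the new skeleton, and the carboxyl group and the alkene of the start are gone.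

Formamide, `N[CH:4]=[O:5]`, opens the second reaction. Its carbon C4 bears an amino group, a hydrogen and the carbonyl oxygen O5. Its partner, `C=[CH:2]CCNC`, is a terminal alkene: a methylene end is double-bonded to C2, and C2 carries the hydrogen H2 and a chain of two methylene groups that ends in a secondary amine with a methyl group on its nitrogen. The product, `C=[C:2](CCNC)[CH:4](N)[OH:5]`, keeps the terminal alkene and the amine chain, and C2 carries C4 in the place of H2. C4 holds its amino group, its hydrogen and O5, and O5 holds the former H2 as a hydroxyl group. The bond C4-C2 forms, and the bond O5-H2 forms. The bond C2-H2 breaks. C4-O5 drops to a single bond. Bonds to hydrogen sit at the amino group of formamide, at C4, at the methylene end, at C2, along the chain, at the amine nitrogen and in its methyl group, and H2 is the one hydrogen that changes its partner.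

Two bonds form in each reaction, one bond breaks in each, and one double bond in each drops to a single bond. Each transition state has its reacting atoms in a ring of four atoms. In the step of the acid that ring runs through C11, O6, C1 and C9. In the step of formamide it runs through C4, O5, H2 and C2. Each drawing joins a carbonyl carbon to an alkene carbon through a new carbon-carbon bond, and each product holds a hydroxyl group and amino groups. The drawings part in several places. The carbonyl group of the acid survives as the ketone of the product, while the carbonyl group of formamide is gone at the end. The carbon-carbon double bond of the diaminoethene is gone at the end, while that of the amino alkene survives. The atom that travels in the acid's step is an oxygen, which moves to a carbon; the atom that travels in formamide's step is a hydrogen, which moves from a carbon to an oxygen. Across the pair, one or more of the bonds that form or break in the second reaction end at a hydrogen atom, in the first reaction none does; both start from two molecules and end as one; the two are paired because their electronic barriers lie within 5.0 kcal/mol, their heavy atoms within three, they share no molecule and are not of one class.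

All barriers here stand at ωB97M-V/def2-TZVP on geometries from B3LYP-D3(BJ)/def2-SVP in the gas phase; each barrier is counted from the separated molecules. A frequency calculation at B3LYP-D3(BJ)/def2-SVP gives the zero-point and thermal terms; the temperature is 298.15 K. The calculation now carries the acid and the diaminoethene through their ring of four atoms. For the first reaction, in kcal/mol: 70.1 in electronic energy, 70.4 with zero-point energy, 69.7 as an enthalpy, 83.2 as a free energy (harmonic, 1 atm), 81.3 as a free energy (low modes after Grimme, 1 M). The barrier of the second reaction, kind by kind, in kcal/mol: 73.9 (electronic energy), 72.7 (with zero-point energy), 71.8 (enthalpy), 85.5 (free energy, harmonic, 1 atm), 83.6 (free energy, low modes after Grimme, 1 M). From 1 atm to 1 M both free-energy barriers fall by 1.9 kcal/mol at 298.15 K (RT ln 24.46): in each reaction two molecules become one saddle point. Apart from the standard state, the last step moves the first reaction's barrier by 0.0 and the second's by 0.0 kcal/mol: the low modes' treatment after Grimme.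

In electronic energy the second reaction's barrier is the higher by 3.8 kcal/mol, in free energy (low modes after Grimme, 1 M) by 2.3 kcal/mol: the gap has shrunk by 1.5 kcal/mol. Zero-point energy changes the first reaction's barrier less the second's by +1.5, the step to enthalpy by +0.2, the step to free energy by -0.2 and the last step by 0.0 kcal/mol; a plus raises the first reaction's barrier against the second's. Of the four steps zero-point energy moves the gap most; in 57 of every 100 pairs of this kind (a hydrogen at the changing bonds in one reaction alone; both from two molecules to one) chosen as this one is, computed alike, in which one step leads at all, the same step leads. Adding zero-point energy moves the second reaction's barrier by -1.2 and the first reaction's by +0.3 kcal/mol: the second reaction's step is the lower. The bond C2-H2 joins H2 to the inner alkene carbon of the second reaction, the carbon that also bears the amine chain. The drawings show ten bonds to hydrogen at the start of the first reaction and fourteen at the start of the second. The first reaction has ten modes above 2,500 cm-1 in the two separate molecules and ten at the saddle point; the second has fourteen and thirteen; in both the first count equals the number of bonds to hydrogen atoms; the second reaction has one such mode fewer at its saddle point and one bond to hydrogen that breaks, C2-H2; the first reaction has none fewer and none that breaks. The modes above 2,500 cm-1 move the first reaction's barrier by -0.5 and the second's by -5.0 kcal/mol: the second reaction's part is the lower; all other modes together move the first's by +0.8 and the second's by +3.8 kcal/mol. The zero-point step is the lower where a hydrogen is among the atoms whose bonds form or break, as in 67 of 100 pairs of this kind; here every pair of the kind is counted, whichever step leads, and only the two zero-point steps are compared. The modes above 2,500 cm-1 are the stretches of the bonds to hydrogen; in the second reaction the hydrogen whose bond breaks has no such stretch at the saddle point, and that stretch's zero-point energy comes off the barrier; the modes above 2,500 cm-1 put 4.5 kcal/mol between the two zero-point steps, and all other modes together close 3.0 kcal/mol of that gap again.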